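Start with what sits on the reacting carbons. The diene `[CH2:1]=[CH:7][C:4](=[CH2:8])S(C)(=O)=O` carries a methylsulfonyl group on C4, one of its two inner carbons; C7 is the other inner carbon, and C1 and C8 are the methylene ends. In `[CH2:6]=[CH:3]C=O` the aldehyde group hangs on C3, and C6 is a bare methylene end. C1-C3 forms and C8-C6 forms, so a cyclohexene closes. C1-C7, C4-C8 and C3-C6 drop to single bonds, while C7-C4 rises to a double bond, and that bond keeps the sulfonyl group on it. In the product `CS(=O)(=O)[C:4]1=[CH:7][CH2:1][C@@H:3](C=O)[CH2:6][CH2:8]1` the aldehyde-bearing carbon C3 lies across the ring from C4. The reacting atoms form a ring of six atoms at the transition state, which is endo, with the aldehyde's carbonyl group s-cis to the reacting C3-C6 double bond.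

From the structures alone, the forecaster reasoned that the enal is a good acceptor. It reasoned that the sulfonyl group would pull electron density out of the diene and make it a poorer donor. With both partners short of electrons, the forecaster expected a weaker orbital pairing and a barrier above that of a plain diene with the same enal. For the reaction energy, the forecaster argued that two pi bonds would be traded for two sigma bonds, and that the enal would give up its conjugation. It expected plenty of heat to be released.

Before any energy, the convention: what follows is electronic energy at ωB97M-V/def2-TZVP on geometries from B3LYP-D3(BJ)/def2-SVP in the gas phase wherever nothing else is named, with each barrier counted from the separated molecules. For this saddle point the calculation gives a barrier in electronic energy above the separated molecules at ωB97M-V/def2-TZVP//B3LYP-D3(BJ)/def2-SVP in the gas phase that comes to 13.2 kcal/mol. On the climb, the blind forecast of 21.0 kcal/mol for the barrier in electronic energy above the separated molecules at ωB97M-V/def2-TZVP//B3LYP-D3(BJ)/def2-SVP in the gas phase came out 7.8 kcal/mol too high. The ring closure itself comes with a reaction energy in electronic energy between the separate, relaxed molecules of the two sides at ωB97M-V/def2-TZVP//B3LYP-D3(BJ)/def2-SVP in the gas phase that comes to -49.6 kcal/mol. The blind forecast of -37.0 kcal/mol for the reaction energy in electronic energy between the separate, relaxed molecules of the two sides at ωB97M-V/def2-TZVP//B3LYP-D3(BJ)/def2-SVP in the gas phase came out 12.6 kcal/mol too high.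

The same saddle point can be quoted in other kinds of energy. With the vibrations at rest counted in, going from electronic energy to electronic energy with zero-point energy at B3LYP-D3(BJ)/def2-SVP in the gas phase raises the barrier, counted from the separated molecules, by 2.0 kcal/mol. The enthalpy of activation is the heat content of the transition state minus that of the starting materials, thermal energy included. Here going from electronic energy to enthalpy at B3LYP-D3(BJ)/def2-SVP in the gas phase raises the barrier, counted from the separated molecules, by 1.1 kcal/mol. The free energy is the next kind to look at, and the computed frequencies lead to a barrier in free energy (harmonic, 1 atm) above the separated molecules at ωB97M-V/def2-TZVP//B3LYP-D3(BJ)/def2-SVP in the gas phase that comes to 27.8 kcal/mol. Treating the soft vibrations after Grimme yields a barrier in free energy (low modes after Grimme, 1 atm) above the separated molecules at ωB97M-V/def2-TZVP//B3LYP-D3(BJ)/def2-SVP in the gas phase that comes to 28.6 kcal/mol. Changing the standard state then leaves a barrier in free energy (low modes after Grimme, 1 M) above the separated molecules at ωB97M-V/def2-TZVP//B3LYP-D3(BJ)/def2-SVP in the gas phase that comes to 26.7 kcal/mol.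

The other choice is where the count starts. The two partners form a complex on their way in, and from there the optimised structures show a barrier in electronic energy above the complex of the two partners at ωB97M-V/def2-TZVP//B3LYP-D3(BJ)/def2-SVP in the gas phase that comes to 15.7 kcal/mol. With the Grimme treatment, the same starting point has a barrier in free energy (low modes after Grimme, 1 atm) above the complex of the two partners at ωB97M-V/def2-TZVP//B3LYP-D3(BJ)/def2-SVP in the gas phase that comes to 18.7 kcal/mol. On the distance between the two zeros, counted from the complex of the two partners the barrier in electronic energy at B3LYP-D3(BJ)/def2-SVP in the gas phase is 4.5 kcal/mol higher than counted from the separated molecules. Keep basis-set superposition in mind: with a double-zeta basis, partners that sit close use each other's basis functions, so the complex and the saddle point both come out a few kcal/mol too low relative to the separated molecules.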